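`C[C:3]1(C)[CH2:6][N:7](C2CCC2)[C:9]1=O`

The bonds at issue are C3-C9 and C6-N7, and the step is drawn as `C[C:3]1(C)[CH2:6][N:7](C2CCC2)[C:9]1=O>>C[C:3](C)=[CH2:6].O=[C:9]=[N:7]C1CCC1`. Both of them break, and no bond forms between atoms that are apart in the reactant. The reactant `C[C:3]1(C)[CH2:6][N:7](C2CCC2)[C:9]1=O` contains two rings of four members each, one of them the lactam and the other a cyclobutyl substituent. Going round the lactam, C3 bears two methyl groups and is joined to C6, a methylene carbon; C6 is joined to N7; N7 carries the cyclobutyl group and is joined to C9; and C9, the carbonyl carbon, is bonded to C3. The two bonds that break are opposite sides of that ring. One fragment keeps C3 and C6, and the other keeps N7 and C9 with the carbonyl oxygen and the cyclobutyl group. C3-C6 rises to a double bond in `[CH2:6]=[C:3](C)C`, and N7-C9 rises to a double bond in `O=[C:9]=[N:7]C1CCC1`, where C9 holds double bonds to both the oxygen and N7. Neither methyl group on C3 takes part in the drawn change.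

The step drawn here, read from left to right, is a [2+2] cycloreversion of a beta-lactam to an alkene and an isocyanate.

What the drawing leaves open is how high this change climbs and where its transition state stands on the path. Unless something else is named, barriers are counted from the minimum at the reactant end of the path and given in electronic energy, in the gas phase, at B3LYP-D3(BJ)/def2-SVP. Throughout, the bond orders are of Wiberg's kind, in the IAO basis. The path has a single stage.

Look at C6 and N7, and at C3 and C9, the four atoms of the lactam ring. 5% into the stretch of the path in which the bonds change, the electronic energy at B3LYP-D3(BJ)/def2-SVP in the gas phase stands at 25.0 kcal/mol above the minimum at the reactant end of the path; C3-C9 is 1.53 Å long (bond order 0.89), C6-N7 is 1.74 Å long (0.87).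

Where does the transition state lie? The transition state lies at 66% of the stretch of the path in which the bonds change. How high does it stand? The climb comes out as a 57.3 kcal/mol barrier at B3LYP-D3(BJ)/def2-SVP in the gas phase, in electronic energy, above the minimum at the reactant end of the path, next to a 60.1 kcal/mol barrier at ωB97M-V/def2-TZVP//B3LYP-D3(BJ)/def2-SVP in the gas phase, in electronic energy, above the minimum at the reactant end of the path. How far have the bond changes come at that point? Judged by how far the bond changes have come at the transition state, 65% on average (under 40% early, over 60% late), the transition state is late; the per cent of the stretch says where it lies on the way, which is another measure.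

On the product side of the saddle point, the bonds to read are again C3-C9 and C6-N7. 96% into the stretch of the path in which the bonds change, the electronic energy at B3LYP-D3(BJ)/def2-SVP in the gas phase stands at 45.2 kcal/mol above the minimum at the reactant end of the path; C3-C9 is 2.26 Å long (bond order 0.10), C6-N7 is 2.38 Å long (0.02). The path goes on beyond the point at 96% of that stretch: the energy there is still 34.6 kcal/mol above the minimum at the product end of the path. The calculation finds a 10.6 kcal/mol reaction energy at B3LYP-D3(BJ)/def2-SVP in the gas phase, in electronic energy, between the minima at the two ends of the path.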